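`C/[CH:8]=[N:6]/[CH:7](C)[C:2](=O)O`

Which bonds among C2, H8, C7 and C8 are made and broken in `C/[CH:8]=[N:6]/[CH:7](C)[C:2](=O)O>>C[C-:8]=[N+:6]=[CH:7]C.O=[CH:2]O`, and how high is the barrier of this step? The steps classed with this one are steps that start from one molecule, taken from two public data sets and computed anew; they share one pattern of bonds with it: a carbon-hydrogen bond forms, a carbon-carbon bond breaks, a carbon-hydrogen bond breaks and a carbon-nitrogen single bond becomes a double bond. Membership goes by the changing bonds and by which of them share an atom, not by what else the molecule bears; the largest member has 9 non-hydrogen atoms. C2-H8 forms, C8-H8 breaks, C7-C2 breaks and C7-N6 rises to a double bond. The reactant is an imine that carries a carboxylic acid group. C8 is the imine carbon: it bears a methyl group and H8, and it is doubly bonded to N6. N6 has a single bond to C7, and C7 bears one hydrogen, a methyl group and C2. C2 is the carbon of the acid group, with one doubly bonded oxygen and one hydroxyl group. The changing bonds share atoms: H8 belongs to both C2-H8 and C8-H8, C2 to both C2-H8 and C7-C2, and C7 to both C7-C2 and C7-N6. One molecule gives two. The first product is formic acid, in which C2 bears the former H8 in place of C7. In the second product, N6 has double bonds to both C7 and C8 and a formal positive charge, while C8 has lost its hydrogen and carries a formal negative charge. In this class one molecule passes through the saddle point; level, geometries and harmonic frequencies: B3LYP-D3(BJ)/def2-SVP, gas phase; both barriers count from the minimum at the reactant end of the path. Zero-point energy is what a molecule's vibrations keep at absolute zero; a barrier takes in its change from starting point to saddle point. This step has an electronic barrier of 73.5 kcal/mol; with zero-point energy it stands at 68.5 kcal/mol: a correction of -5.0 kcal/mol. 38 of this class's steps give a median correction of -5.7 kcal/mol; their middle four fifths span -6.3 kcal/mol to -3.9 kcal/mol; the step told here lies inside that range. On a further step of the class take 5.7 kcal/mol off the electronic barrier and keep a margin of 1.8 kcal/mol: that held in at least four of five counted steps. 73.5 kcal/mol less 5.7 kcal/mol leaves 67.8 kcal/mol; computed: 68.5 kcal/mol; the gap, 0.7 kcal/mol, lies inside the margin.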